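Student: The same two molecules, `NC(=O)O` and `CCC=O`, can react in two ways; what separates the two channels, and how high is each barrier?

Let us begin with what the channels share. The reactants are the same pair, written with labels for channel 2 as `N[C:9](O)=[O:6]` and `C[CH2:2][CH:1]=O`. In the aldehyde, C1 is the carbonyl carbon that bears a hydrogen, and C2 is the methylene carbon beside it. In the other reactant, C9 is the carbon that holds an amino group, a hydroxyl group and a doubly bonded oxygen. In both channels C2-C1 breaks and C2-C9 forms: the ethyl group sits on C1 in the reactant and on C9 in the product. In both, the reacting atoms form a ring of four atoms at the transition state.

The fork lies in the fourth member of that ring, the atom on C9 that binds C1. In channel 2, `N[C:9](O)=[O:6].C[CH2:2][CH:1]=O>>C[CH2:2][C:9](N)(O)[O:6][CH:1]=O`, it is the carbonyl oxygen O6. C1-O6 forms, and C9-O6 drops to a single bond, with a single molecule, `CCC(N)(O)OC=O`, as the product. In channel 1, `O=[C:9](O)[NH2:3].C[CH2:2][CH:1]=O>>C[CH2:2][C:9](=O)O.O=[CH:1][NH2:3]`, it is the amino nitrogen N3. C1-N3 forms and C9-N3 breaks, and two molecules result, `CCC(=O)O` and `NC=O`.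

Three questions are open. How long are the changing bonds at each saddle point? Which of them has changed by the greater share there? How high is each barrier?

Take channel 2. Its optimised saddle point has C2-C9 at 2.24 Å and C1-O6 at 1.56 Å and C2-C1 at 2.10 Å at the transition state of channel 2. A word on the measures used for bonds and atoms: charges are IAO charges and bond orders are Wiberg bond orders in the IAO basis, at B3LYP-D3(BJ)/def2-SVP on the data set's geometries. On the two new bonds: C1-O6 is further along than C2-C9 at the transition state of channel 2.

Now channel 1. Here the four-membered ring shows C2-C9 at 2.15 Å and C1-N3 at 1.57 Å and C2-C1 at 2.17 Å and C9-N3 at 1.51 Å at the transition state of channel 1. For the two bonds at nitrogen, at the transition state of channel 1, C9-N3 is less advanced than C1-N3. For the two bonds that break, at the transition state of channel 1, C9-N3 is less advanced than C2-C1. As to where the saddle points stand between the two sides, the transition state is central in both channels.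

Next come the energies, and a convention is needed: unless something else is named, an energy here is an electronic energy at B3LYP-D3/TZVP in the gas phase, and a barrier is counted from the separate reactants, each as the data set optimised it on its own. The energies are the RGD1 data set's own, at B3LYP-D3/TZVP; the set assigned each saddle point to its reaction with a trained classifier and reports no path followed from any of them at a DFT level; bond orders and charges are ours, at B3LYP-D3(BJ)/def2-SVP on the data set's geometries. For the two heights, the barrier in electronic energy at B3LYP-D3/TZVP in the gas phase (above the separate reactants, each as the data set optimised it on its own) on channel 1, 68.7 kcal/mol, and that on channel 2, 69.6 kcal/mol, are about the same. For the gap between them, the barrier in electronic energy at B3LYP-D3/TZVP in the gas phase (above the separate reactants, each as the data set optimised it on its own) of channel 2 and that of channel 1 lie 0.9 kcal/mol apart, which counts as about the same. The verdict is this: channel 1 and channel 2 lie too close to name a winner.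

The product sides differ in kind, one molecule against two, and in energy: the reaction energy in electronic energy at B3LYP-D3/TZVP in the gas phase (between the molecules of the two sides, each as the data set optimised it on its own) on channel 1, -14.0 kcal/mol, is lower than that on channel 2, -3.8 kcal/mol.

What sets the two transition states apart? Look at the two bonds that the channels have in common. For the new bond to the ethyl group, C2-C9 at the transition state of channel 1, 2.15 Å, is shorter than that bond at the transition state of channel 2, 2.24 Å. For the bond that breaks, C2-C1 at the transition state of channel 1, 2.17 Å, is longer than that bond at the transition state of channel 2, 2.10 Å.

Then the charges on the three ring carbons. On the methylene carbon, the charge on C2 at the transition state of channel 1, -0.41 e, and that at the transition state of channel 2, -0.40 e, are about the same. On the aldehyde carbon, the charge on C1 at the transition state of channel 2, 0.34 e, is more positive than that at the transition state of channel 1, 0.28 e. On the carbon that receives the ethyl group, the charge on C9 at the transition state of channel 1, 0.55 e, is more negative than that at the transition state of channel 2, 0.58 e. The fourth ring atom is a different element in each channel: the computed charges are -0.41 e on O6 at the transition state of channel 2 and -0.29 e on N3 at the transition state of channel 1.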